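The forecaster could see the structures and the bonds that change; it could see no number of the calculation. The drawing it had was this: `F[C:2](/[CH:1]=[CH:5]/CCC[CH:3]=[CH2:9])=[CH2:6]>>F[C:2]1=[CH:1][C@H:5]2CCC[C@@H:3]2[CH2:9][CH2:6]1`. As drawn, from left to right, this step is an intramolecular Diels-Alder reaction.

Fluorine stands on C2. C2 is bonded to C1 and to the end carbon C6, and C1 is double-bonded to C5. A chain of three methylene carbons links C5 to C3, and C3 is double-bonded to the end carbon C9. Two bonds form, C5-C3 and C6-C9. C1-C2 rises to a double bond, while C5-C1, C2-C6 and C3-C9 each drop to a single bond. The product is a six-membered ring with the fluorine on it, fused to a five-membered ring. The path taken up here has a trans ring fusion at its saddle point.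

The forecaster reasoned that the alkene carried no activating group. It expected only a weak electronic push from that partner. The forecaster expected the short tether to hold C3 close to C5 and to lower the barrier somewhat. The forecaster reasoned that the tether would force C5-C3 along and make it the shorter bond. It expected C6-C9 to trail between its remote end carbons. The forecaster concluded that both bonds would still be long at the transition state. It judged the transition state central because the conjugation should be only partly lost.

Energy comes next. Here the level is ωB97M-V/def2-TZVP//B3LYP-D3(BJ)/def2-SVP in the gas phase, energies are told in enthalpy and a barrier is measured from the reactant at its lowest located minimum, save where something else is named. For the climb to the saddle point, the calculation arrives at a 30.1 kcal/mol barrier at ωB97M-V/def2-TZVP//B3LYP-D3(BJ)/def2-SVP in the gas phase, in enthalpy, above the reactant at its lowest located minimum. The blind forecast of 26.0 kcal/mol for the barrier in enthalpy above the reactant at its lowest located minimum at ωB97M-V/def2-TZVP//B3LYP-D3(BJ)/def2-SVP in the gas phase proved 4.1 kcal/mol too low. The whole step carries a -32.6 kcal/mol reaction energy at ωB97M-V/def2-TZVP//B3LYP-D3(BJ)/def2-SVP in the gas phase, in enthalpy, between the reactant and the product, each at its lowest located minimum.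

Now the distances. The optimised structure has a C5-C3 distance of 2.20 Å at the transition state. The forecast of 2.15 Å for C5-C3 proved 0.05 Å too short, which counts as a hit. The other new bond stands at a C6-C9 distance of 2.26 Å. The forecast of 2.35 Å for C6-C9 proved 0.09 Å too long, which counts as a hit. C5-C3 at the transition state, 2.20 Å, is shorter than C6-C9, 2.26 Å. The two new bonds finish with a C5-C3 distance of 1.53 Å at the product end of the path and a C6-C9 distance of 1.54 Å.

The saddle point has a single imaginary frequency of 510i cm-1. In that motion, C5-C3 makes up 44% of the stretching of the two forming bonds in the imaginary mode, and C6-C9 makes up 56% of the stretching of the two forming bonds in the imaginary mode.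

By bond order is meant the Wiberg bond order in the IAO basis, by charge the IAO charge, at B3LYP-D3(BJ)/def2-SVP. Among the bonds already present, the saddle point shows a C1-C2 bond order of 1.35 at the transition state, a C5-C1 bond order of 1.47 and a C2-C6 bond order of 1.46. The structure also has a C3-C9 bond order of 1.51. For the new bonds it has a C5-C3 bond order of 0.36 and a C6-C9 bond order of 0.38. The path runs in one stage, and along the path C6-C9 and C5-C3 change together. The pair shows a synchronicity of 0.97 at the transition state. At the transition state, C6-C9 and C5-C3 are about equally far along. The two forming bonds have made 37% of their change in bond order on average at the transition state. The blind forecast that the transition state would be central does not hold: the transition state is early.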